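I start with what is drawn. The azide is `N#CC[N:1]=[N+:2]=[N-:7]`. N1 bears the cyanomethyl group, N2 sits in the middle, N7 is the free end. The alkene partner is `CN(C)[CH:3]=[CH2:9]`. C3 bears the dimethylamino group, C9 is a bare methylene end. The product is `CN(C)[C@@H:3]1[N:1](CC#N)[N:2]=[N:7][CH2:9]1`, a ring of five atoms. Two bonds form: N1-C3 is a new bond, and N7-C9 is a new bond. C3-C9 drops to a single bond, and so does N1-N2.

How high is the climb? The forecaster reasoned that the amino group pushes up the filled orbital of the alkene. It reasoned that the cyanomethyl group pulls down the empty orbital of the azide. Both groups should therefore work in one direction, and the forecaster expected a barrier below that of an unsubstituted pair. The forecaster thought that bending the linear azide would still cost something. For the reaction energy, the forecaster reasoned that two new sigma bonds would replace two pi bonds. It expected a product ring that carries no special penalty.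

Now I need a convention: energies are given in electronic energy at ωB97M-V/def2-TZVP//B3LYP-D3(BJ)/def2-SVP in the gas phase, unless something else is named, and a barrier is counted from the separated molecules. On that footing the saddle point has a barrier of 11.1 kcal/mol in electronic energy above the separated molecules at ωB97M-V/def2-TZVP//B3LYP-D3(BJ)/def2-SVP in the gas phase. About this height, the blind forecast of 14.0 kcal/mol for the barrier in electronic energy above the separated molecules at ωB97M-V/def2-TZVP//B3LYP-D3(BJ)/def2-SVP in the gas phase lies 2.9 kcal/mol over the calculated value. The blind forecast of -28.0 kcal/mol for the reaction energy in electronic energy between the separate, relaxed molecules of the two sides at ωB97M-V/def2-TZVP//B3LYP-D3(BJ)/def2-SVP in the gas phase lies 3.0 kcal/mol over the calculated value.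

Next I change the kind of energy, one move at a time. Zero-point energy comes in: going from electronic energy to electronic energy with zero-point energy at B3LYP-D3(BJ)/def2-SVP in the gas phase raises the barrier, counted from the separated molecules, by 1.2 kcal/mol. The enthalpy of activation is the enthalpy of the transition state minus that of the starting point, thermal terms included. I find a barrier of 11.8 kcal/mol in enthalpy above the separated molecules at ωB97M-V/def2-TZVP//B3LYP-D3(BJ)/def2-SVP in the gas phase. Then free energy, where the same saddle point shows a barrier of 24.6 kcal/mol in free energy (harmonic, 1 atm) above the separated molecules at ωB97M-V/def2-TZVP//B3LYP-D3(BJ)/def2-SVP in the gas phase. With the low modes treated after Grimme I get a barrier of 25.4 kcal/mol in free energy (low modes after Grimme, 1 atm) above the separated molecules at ωB97M-V/def2-TZVP//B3LYP-D3(BJ)/def2-SVP in the gas phase. With the other standard state it becomes a barrier of 23.5 kcal/mol in free energy (low modes after Grimme, 1 M) above the separated molecules at ωB97M-V/def2-TZVP//B3LYP-D3(BJ)/def2-SVP in the gas phase.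

Now I move the starting point of the count. For the same saddle point the calculation gives a barrier of 15.1 kcal/mol in electronic energy above the complex of the two partners at ωB97M-V/def2-TZVP//B3LYP-D3(BJ)/def2-SVP in the gas phase. In free energy the same count yields a barrier of 17.9 kcal/mol in free energy (harmonic, 1 atm) above the complex of the two partners at ωB97M-V/def2-TZVP//B3LYP-D3(BJ)/def2-SVP in the gas phase. How far apart do the two zeros lie at the level of the geometry? Counted from the complex of the two partners the barrier in electronic energy at B3LYP-D3(BJ)/def2-SVP in the gas phase is 5.8 kcal/mol higher than counted from the separated molecules. One caution: in a basis of this size each partner borrows the other's basis functions once the two are close, which lowers the complex and the transition state by a few kcal/mol against the separated molecules (basis-set superposition).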